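`FC(F)(F)C(F)(F)[C:9](/[CH:5]=[CH:1]\[CH:6]=[CH2:2])=[O:8]`

A pentafluoroethyl group sits on the carbonyl carbon C9, and the other end of the chain is a methylene end, C2: `FC(F)(F)C(F)(F)[C:9](/[CH:5]=[CH:1]\[CH:6]=[CH2:2])=[O:8]>>FC(F)(F)C(F)(F)[C:9]1=[CH:5][CH:1]=[CH:6][CH2:2][O:8]1`. The step drawn here, read from left to right, is a 6 pi electrocyclic ring closure.

The left side is an open-chain ketone. Double and single bonds alternate along its chain, from O8 through C9, C5, C1 and C6 to C2. The carbon of the fluorinated group that is bound to C9 bears two fluorines and a trifluoromethyl group. C5, C1 and C6 carry one hydrogen each, and C2 carries two. The C5-C1 double bond is drawn with C9 and C6 on the same side of it.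

The right side is a six-membered ring of five carbons and one oxygen, with the pentafluoroethyl group on a ring carbon. The ketone is gone: O8 is an ether-type oxygen between C9 and C2. The one new bond is C2-O8, which closes the ring. No bond is lost outright. C9-O8 drops to a single bond. C1-C5 drops to a single bond. C2-C6 drops to a single bond. C5-C9 rises to a double bond. C6-C1 rises to a double bond.

By reaction energy is meant the difference between the reactant and the product, each at its lowest located minimum; the comparison is of electronic energies in the gas phase; the geometries come from B3LYP-D3(BJ)/def2-SVP and stay the same at both levels. At B3LYP-D3(BJ)/def2-SVP this step's reaction energy is -1.9 kcal/mol; at B3LYP-D3(BJ)/def2-TZVP it is 0.3 kcal/mol, a shift of +2.2 kcal/mol; the reaction energy's sign turns between the two levels. Over 178 counted steps of this class, the same change of level shifts the reaction energy by +2.9 kcal/mol in the median, by +2.0 kcal/mol to +3.5 kcal/mol in eight of ten; this step is among those counted and lies inside that span. For a further step of this class, the reaction energy at B3LYP-D3(BJ)/def2-TZVP is estimated as the one at B3LYP-D3(BJ)/def2-SVP plus 2.9 kcal/mol; the margin is 0.9 kcal/mol, as far as that span reaches from the median; the margin is on the shift between the two levels alone, not on how accurate either level is. This step by the rule: -1.9 kcal/mol plus 2.9 kcal/mol comes to 1.0 kcal/mol, against 0.3 kcal/mol at B3LYP-D3(BJ)/def2-TZVP; the difference, 0.7 kcal/mol, is inside the margin. This step's reaction energy is better taken from ωB97M-V/def2-TZVP, which on the same geometries gives -4.6 kcal/mol. In electronic energy the step is therefore downhill, not uphill.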